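Problem. Take `C[CH:7]=[O:2].C[C:8](C)([O:1]O)[CH3:5]>>C[C:8](C)=[CH2:5].C[CH:7]([OH:2])[O:1]O`. How high is the barrier, and what kind of transition state is it, judged by how far the bonds have changed there? Give the answer in the following convention. The RGD1 data set reports no path followed from this saddle point at a DFT level; it assigned the saddle point to this reaction with a trained classifier. The saddle point and the energies are the set's: electronic energies at B3LYP-D3/TZVP in the gas phase, each side as the set optimised it, each molecule on its own. Ours, at B3LYP-D3(BJ)/def2-SVP on the set's geometries, are the bond orders (Wiberg, IAO basis) and the IAO charges.

Solution. Read the structures before anything else. The aldehyde `C[CH:7]=[O:2]` has a double bond between C7 and O2. The hydroperoxide `C[C:8](C)([CH3:5])[O:1]O` holds O1 on the quaternary carbon C8, and C5 is one of the methyl carbons next to it, bearing H5. In the products C8 and C5 belong to the alkene `[CH2:5]=[C:8](C)C`, while O1 and H5 both sit on the former aldehyde in `C[CH:7]([OH:2])[O:1]O`. So O1-C7 forms, H5-O2 forms, C5-H5 breaks and C8-O1 breaks. C7-O2 drops to a single bond and C8-C5 rises to a double bond. The reacting atoms form a ring of six atoms at the transition state.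

How evenly do the four bonds share the change? For the heavy-atom pair, C8-O1 has made 71% of its change in bond order at the transition state, and O1-C7 has made 70% of its change in bond order. For the hydrogen, C5-H5 has made 36% of its change in bond order, and H5-O2 has made 29% of its change in bond order. Between the two groups, C8-O1 is further along than C5-H5 at the transition state, and O1-C7 is further along than H5-O2 at the transition state. The optimised saddle point has a synchronicity of 0.75 at the transition state.

Where does that put the saddle point overall? As computed, on average the four forming and breaking bonds stand at 52% of their change in bond order at the transition state, and the saddle point is central.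

How high is it? The calculation finds a barrier of 42.5 kcal/mol above the separate reactants. The two sides differ by a reaction energy of 6.8 kcal/mol. For the back reaction there is a reverse barrier above the separate products that comes to 35.7 kcal/mol.

The answer: a barrier of 42.5 kcal/mol above the separate reactants at B3LYP-D3/TZVP; a central transition state.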